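In `C[CH:3]=[C:4]=O.Fc1ccc([CH:5]=[O:6])cc1>>C[C@@H:3]1[C:4](=O)[O:6][C@@H:5]1c1ccc(F)cc1` the bonds that have to be made are C3-C5 and C4-O6, and the two double bonds that have to give way are C3-C4 and C5-O6. As drawn, from left to right, this step is a [2+2] cycloaddition of a ketene with a carbonyl compound to a beta-lactone.

The ketene, `C[CH:3]=[C:4]=O`, is a short chain: a methyl group, then C3, then C4, then an oxygen. C3 carries the methyl group and one hydrogen and is double-bonded to C4. C4 carries no hydrogen at all: it has one double bond to C3 and a second double bond to its own oxygen, which has no label. The carbonyl compound, `Fc1ccc([CH:5]=[O:6])cc1`, is an aldehyde on a benzene ring. C5 is the aldehyde carbon: it bears one hydrogen and the ring, and it is double-bonded to O6. The ring carries a fluorine at the position opposite C5. Neither molecule carries a formal charge.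

Two of the labelled atoms come from each molecule: C3 and C4 from the ketene, C5 and O6 from the aldehyde. C3 joins C5, and C4 joins O6. C3-C4 drops to a single bond, and C5-O6 drops to a single bond.

The product, `C[C@@H:3]1[C:4](=O)[O:6][C@@H:5]1c1ccc(F)cc1`, has a new four-membered ring made of C3, C4, O6 and C5. C3 bears the methyl group and its hydrogen, C4 keeps the double bond to its own oxygen and now holds O6 as well, and C5 bears its hydrogen and the fluorinated benzene ring. C3 and C5 are both drawn with a set configuration.

Counted from the separated molecules: electronic energies, gas phase, geometries from B3LYP-D3(BJ)/def2-SVP throughout. This step's barrier reads 24.3 kcal/mol at B3LYP/def2-SVP and 18.5 kcal/mol at B3LYP-D3(BJ)/def2-SVP, a move by -5.8 kcal/mol. The class's own record, 357 steps computed alike: a median move of -5.8 kcal/mol, eight of ten from -7.6 kcal/mol to -4.4 kcal/mol: this step lies inside that span. The barrier at B3LYP/def2-SVP with the class's median added came within 1.8 kcal/mol of the barrier at B3LYP-D3(BJ)/def2-SVP in eight of ten or more of these steps: allow for as much on a next step of the class. On this step itself 24.3 kcal/mol with the median added gives 18.5 kcal/mol, 0.0 kcal/mol from the 18.5 kcal/mol at B3LYP-D3(BJ)/def2-SVP: within that allowance.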